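Notes on one step: `C/[C:9](O)=[CH:4]\C[C@H:5](C)[CH:1]=O>>C[C@:9](O)([CH:1]=O)[C@H:4]1C[C@@H:5]1C`.

As its first thought the forecaster pictured an enol with a pendant formyl-bearing stereocentre going over into a cyclopropane that carries a quaternary carbinol. Reading the drawing myself: C9 bears the hydroxyl group and a methyl group and is double-bonded to C4. C4 is joined through a methylene carbon to C5, which holds a methyl group and the formyl carbon C1. On the product side, C4, that methylene and C5 make a three-membered ring, and C9 holds C1. So C5-C4 forms, C9-C1 forms, C5-C1 breaks, and C9-C4 drops to a single bond.

The forecaster judged the step to be a concerted acyl shift coupled to cyclopropane formation, a kind of homologous sigmatropic rearrangement. It reasoned that a rearrangement of this kind should keep all its partial bonds at intermediate lengths, so it expected a central transition state. The forecaster assumed that a migrating acyl group would pass through long partial bonds. It reasoned that ring closure would drive C1 off C5, and it expected C5-C4 to be somewhat further along than the migrating bond C9-C1. The forecaster argued that a three-bond reorganisation with no catalyst through a partly charge-separated transition state should cost as much as a thermal sigmatropic shift of a poor migrating group.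

Now the optimised structures. In the transition state the reacting atoms C1, C5, C4 and C9 form a ring of four atoms.

Start with the ring-closing bond. The saddle point has C5-C4 measuring 1.99 Å at the transition state; the forecast of 1.95 Å for C5-C4 is 0.04 Å shorter than the calculated value and counts as a hit. The finished ring has C5-C4 measuring 1.51 Å at the product end of the path.

The migrating carbon next. The bond to C9 appears with C9-C1 measuring 1.68 Å at the transition state. The forecast of 2.20 Å for C9-C1 is 0.52 Å longer than the calculated value. The cyclopropane side has C9-C1 measuring 1.53 Å at the product end of the path.

C5-C1 breaks in this step. The reactant end has C5-C1 measuring 1.52 Å at the reactant end of the path, and the saddle point has C5-C1 measuring 1.95 Å at the transition state.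

Over to the electrons: the bond orders are of Wiberg's kind, in the IAO basis and the charges are IAO charges, at B3LYP-D3(BJ)/def2-SVP. At the saddle point the two new bonds come out with a bond order of 0.29 for C5-C4 at the transition state and a bond order of 0.67 for C9-C1. The other two changing bonds come out with a bond order of 0.52 for C5-C1 and a bond order of 1.10 for C9-C4. Put as progress, C5-C4 has made 30% of its change in bond order, while C9-C1 has made 71% of its change in bond order. The blind forecast that C5-C4 would be further along than C9-C1 does not hold. C5-C1 has made 47% of its change in bond order.

The charges come next, each beside its reactant value. The reactant end has -0.26 e on C4 at the reactant end of the path, and the saddle point has 0.01 e on C4 at the transition state. For the formyl carbon, the reactant end has 0.27 e on C1 at the reactant end of the path, and the saddle point has 0.17 e on C1 at the transition state.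

Now the shape of the whole event. The path has a single stage, and the calculation assigns it a synchronicity of 0.78 at the transition state. Along the path C9-C1 changes before C5-C4. On average the three forming and breaking bonds stand at 49% of their change in bond order at the transition state. The blind forecast that the transition state would be central holds: the transition state is central.

Last, the energies. For these, what follows is electronic energy at ωB97M-V/def2-TZVP on geometries from B3LYP-D3(BJ)/def2-SVP in the gas phase wherever nothing else is named, with each barrier counted from the minimum at the reactant end of the path. Between the reactant and the cyclopropane the calculation has a reaction energy of 6.7 kcal/mol in electronic energy between the minima at the two ends of the path at ωB97M-V/def2-TZVP//B3LYP-D3(BJ)/def2-SVP in the gas phase. The climb itself comes out as a 67.7 kcal/mol barrier in electronic energy above the minimum at the reactant end of the path at ωB97M-V/def2-TZVP//B3LYP-D3(BJ)/def2-SVP in the gas phase. The blind forecast of 48.0 kcal/mol for the barrier in electronic energy above the minimum at the reactant end of the path at ωB97M-V/def2-TZVP//B3LYP-D3(BJ)/def2-SVP in the gas phase lies 19.7 kcal/mol under the calculated value.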